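Which bonds have to be made and broken in `[CH:3]#[N+:6][O-:9].O=C1C=C(F)C(=O)[CH:1]=[CH:7]1>>O=C1C=C(F)C(=O)[C@@H:1]2[CH:3]=[N:6][O:9][C@H:7]12`? Two bonds form: C3-C1 and O9-C7. No bond breaks. C1-C7 drops to a single bond, and C3-N6, drawn triple on the left, stands double on the right.

What does each molecule bring to this? In `[CH:3]#[N+:6][O-:9]` the atoms C3, N6 and O9 make a chain, with a positive formal charge on N6 and a negative one on O9. In `O=C1C=C(F)C(=O)[CH:1]=[CH:7]1` C1 and C7 are the two carbons of the double bond that carries no fluorine. The ring's other carbon-carbon double bond bears the fluorine and is drawn alike on both sides. Each end of the chain takes up a new partner: C3 joins C1, and O9 joins C7.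

As drawn, from left to right, this step is a 1,3-dipolar cycloaddition of a nitrile oxide to an alkene.

Where on the path do these atoms meet? At the saddle point the reacting atoms form a ring of five atoms. That saddle point and the minima on both sides were optimised at B3LYP-D3(BJ)/def2-SVP, and every other level named below is a single point on those geometries. The level is B3LYP-D3(BJ)/def2-SVP in the gas phase, the energies are given in electronic energy and a barrier is counted from the separated molecules, unless something else is named.

What does each other level do to the barrier, and by how much? Begin with the case where the functional stays and the basis set changes. Going from B3LYP-D3(BJ)/def2-SVP to B3LYP-D3(BJ)/def2-TZVP//B3LYP-D3(BJ)/def2-SVP, in electronic energy in the gas phase, raises the barrier, counted from the separated molecules, by 2.4 kcal/mol.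

And when the basis set stays and the functional changes? Going from B3LYP-D3(BJ)/def2-SVP to PBE0-D3(BJ)/def2-SVP//B3LYP-D3(BJ)/def2-SVP, in electronic energy in the gas phase, moves the barrier, counted from the separated molecules, by 0.5 kcal/mol: the two values count as about the same.

The last level differs in both functional and basis set. What does the step to it do? Going from B3LYP-D3(BJ)/def2-SVP to ωB97X-D/6-311+G(d,p)//B3LYP-D3(BJ)/def2-SVP, in electronic energy in the gas phase, raises the barrier, counted from the separated molecules, by 4.6 kcal/mol.

With the shifts settled, how high is the barrier itself at each level, taken in the same order? On the geometries optimised at B3LYP-D3(BJ)/def2-SVP, the saddle point's and those of the minima on both sides, the barrier in electronic energy above the separated molecules in the gas phase comes to 7.0 kcal/mol at B3LYP-D3(BJ)/def2-SVP, 9.4 kcal/mol at B3LYP-D3(BJ)/def2-TZVP, 6.5 kcal/mol at PBE0-D3(BJ)/def2-SVP and 11.6 kcal/mol at ωB97X-D/6-311+G(d,p).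

Now the reaction energies, in that order again. The calculation arrives at a reaction energy that comes to -33.2 kcal/mol in electronic energy between the separate, relaxed molecules of the two sides at B3LYP-D3(BJ)/def2-SVP in the gas phase. Next comes a reaction energy that comes to -30.0 kcal/mol in electronic energy between the separate, relaxed molecules of the two sides at B3LYP-D3(BJ)/def2-TZVP//B3LYP-D3(BJ)/def2-SVP in the gas phase. The third entry is a reaction energy that comes to -40.1 kcal/mol in electronic energy between the separate, relaxed molecules of the two sides at PBE0-D3(BJ)/def2-SVP//B3LYP-D3(BJ)/def2-SVP in the gas phase. The series closes with a reaction energy that comes to -38.0 kcal/mol in electronic energy between the separate, relaxed molecules of the two sides at ωB97X-D/6-311+G(d,p)//B3LYP-D3(BJ)/def2-SVP in the gas phase.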